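`CC/[CH:7]=[N+:4](/C)[O-:8].CO/[CH:5]=[CH:3]/C`

Notes to self on this step, structures first. C7 carries an ethyl group and a hydrogen and is double-bonded to N4. N4 carries a methyl group and O8; N4 bears the positive charge and O8 the negative one. On the alkene, C5 carries a methoxy group and C3 carries a methyl group. The whole thing as drawn: `CC/[CH:7]=[N+:4](/C)[O-:8].CO/[CH:5]=[CH:3]/C>>CC[C@@H:7]1[N:4](C)[O:8][C@H:5](OC)[C@H:3]1C`.

The step drawn here, read from left to right, is a 1,3-dipolar cycloaddition of a nitrone to an alkene.

Reading the two sides against each other, the new bond C7-C3 forms and the new bond O8-C5 forms. C7-N4 drops to a single bond, and C3-C5 drops to a single bond. The ring in the product holds five atoms: C3, C5, O8, N4 and C7.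

The forecaster reasoned that the methoxy group on C5 should raise the occupied pi orbital of the alkene. It expected a barrier somewhat below that of a plain alkene. It thought the methyl on C3 and the ethyl on C7 would offset part of that gain. For the overall energy, the forecaster expected two sigma bonds in place of two pi bonds to make the step clearly exothermic. It argued that the weak nitrogen-oxygen bond left in the ring would temper this. It expected the adjacent stereocentres to temper it slightly as well.

Before any energy, the convention: unless something else is named, an energy here is an electronic energy at ωB97M-V/def2-TZVP on geometries from B3LYP-D3(BJ)/def2-SVP in the gas phase and a barrier is counted from the separated molecules. The calculation finds a 14.1 kcal/mol barrier in electronic energy above the separated molecules at ωB97M-V/def2-TZVP//B3LYP-D3(BJ)/def2-SVP in the gas phase. For the height of the climb, the blind forecast of 14.0 kcal/mol for the barrier in electronic energy above the separated molecules at ωB97M-V/def2-TZVP//B3LYP-D3(BJ)/def2-SVP in the gas phase turned out 0.1 kcal/mol too low, which counts as a hit.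

Now the kinds of energy, one at a time. Zero-point energy is the vibrational energy that a molecule keeps even in its lowest state. With it included, the count comes to a 15.2 kcal/mol barrier in electronic energy with zero-point energy above the separated molecules at ωB97M-V/def2-TZVP//B3LYP-D3(BJ)/def2-SVP in the gas phase. Enthalpy brings a 14.7 kcal/mol barrier in enthalpy above the separated molecules at ωB97M-V/def2-TZVP//B3LYP-D3(BJ)/def2-SVP in the gas phase. For free energy the harmonic treatment yields a 28.4 kcal/mol barrier in free energy (harmonic, 1 atm) above the separated molecules at ωB97M-V/def2-TZVP//B3LYP-D3(BJ)/def2-SVP in the gas phase. The low modes after Grimme yield a 28.7 kcal/mol barrier in free energy (low modes after Grimme, 1 atm) above the separated molecules at ωB97M-V/def2-TZVP//B3LYP-D3(BJ)/def2-SVP in the gas phase. The standard state is the next thing to vary. There the harmonic treatment has a 26.5 kcal/mol barrier in free energy (harmonic, 1 M) above the separated molecules at ωB97M-V/def2-TZVP//B3LYP-D3(BJ)/def2-SVP in the gas phase. The Grimme treatment has a 26.8 kcal/mol barrier in free energy (low modes after Grimme, 1 M) above the separated molecules at ωB97M-V/def2-TZVP//B3LYP-D3(BJ)/def2-SVP in the gas phase.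

All of those start from the separated molecules. The other starting point is the complex that the two partners form at the reactant end of the path. From there the saddle point stands at a 19.3 kcal/mol barrier in electronic energy above the complex of the two partners at ωB97M-V/def2-TZVP//B3LYP-D3(BJ)/def2-SVP in the gas phase. The same zero, with the Grimme treatment, has a 21.7 kcal/mol barrier in free energy (low modes after Grimme, 1 M) above the complex of the two partners at ωB97M-V/def2-TZVP//B3LYP-D3(BJ)/def2-SVP in the gas phase.

Now where the step leads. The two sides have a reaction energy of -36.4 kcal/mol in electronic energy between the separate, relaxed molecules of the two sides at ωB97M-V/def2-TZVP//B3LYP-D3(BJ)/def2-SVP in the gas phase. The path has a reaction energy of -31.3 kcal/mol in electronic energy between the minima at the two ends of the path at ωB97M-V/def2-TZVP//B3LYP-D3(BJ)/def2-SVP in the gas phase. The same path has a reaction energy of -24.9 kcal/mol in electronic energy between the minima at the two ends of the path at B3LYP-D3(BJ)/def2-SVP in the gas phase. The blind forecast of -30.0 kcal/mol for the reaction energy in electronic energy between the separate, relaxed molecules of the two sides at ωB97M-V/def2-TZVP//B3LYP-D3(BJ)/def2-SVP in the gas phase turned out 6.4 kcal/mol too high.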